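Which groups sit at the reacting atoms of this amine oxide, and which bonds change?

Start from the two structures as drawn: `COC[C@@H:2]([CH:1]=[CH2:7])[N+:6](C)(C)[O-:4]>>COC/[CH:2]=[CH:1]\[CH2:7][O:4][N:6](C)C`. As drawn, from left to right, this step is a [2,3]-Meisenheimer rearrangement of an allylic amine oxide.

Take the left side, the amine oxide. C2 carries four groups: a hydrogen, a methoxymethyl group, the vinyl group made up of C1 and C7, and the nitrogen N6. N6 bears two methyl groups and the oxygen O4, with a positive formal charge on N6 and a negative one on O4. In the vinyl group, C1 carries one hydrogen and C7 is a methylene end.

The right side is a neutral hydroxylamine. N6 bears two methyl groups and O4, and O4 is bonded to a four-carbon chain at C7. That chain runs from C7 through C1 and C2 to a methylene carbon bearing the methoxy group, and the double bond between C1 and C2 is drawn cis.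

Now compare the two sides. C7-O4 is the new bond, and C2-N6 is gone. C1-C2 rises to a double bond, and C7-C1 drops to a single bond.

Reaction energies are differences between the reactant and the product, each at its lowest located minimum; the energies are electronic, in the gas phase; the geometries come from B3LYP-D3(BJ)/def2-SVP and stay the same at both levels. At B3LYP-D3(BJ)/def2-SVP this step's reaction energy is -13.0 kcal/mol; at B3LYP-D3(BJ)/def2-TZVP it is -10.2 kcal/mol; the shift is +2.8 kcal/mol. In this class, with 91 steps counted, the median shift is +3.5 kcal/mol, with eight of ten between +2.6 kcal/mol and +4.5 kcal/mol; this step is among those counted and lies inside that span. With a further step of this class in hand, the estimate of the reaction energy at B3LYP-D3(BJ)/def2-TZVP is the value at B3LYP-D3(BJ)/def2-SVP plus 3.5 kcal/mol, with a margin of 1.0 kcal/mol, that span's farthest reach from its median; it is the shift's spread that the margin measures: how near either level comes to the true value is another matter. This step by the rule: -13.0 kcal/mol plus 3.5 kcal/mol comes to -9.5 kcal/mol, where B3LYP-D3(BJ)/def2-TZVP gives -10.2 kcal/mol; the two values lie 0.7 kcal/mol apart, inside the margin; without the median shift the two values lie 2.8 kcal/mol apart.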